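Can you walk me through `N#CC[N:3]=[N+:1]=[N-:4].C[C:8]1=[CH:2]C1>>C[C@:8]12C[C@H:2]1[N:4]=[N:1][N:3]2CC#N` and tell me how high its barrier is?

Start with the bonds. Two have to be made, N3-C8 and N4-C2. Neither molecule comes apart in the process: N3-N1 drops to a single bond, and C8-C2 drops to a single bond.

Now read the two reactants. The azide is a chain of three nitrogens. N3 carries the cyanomethyl group, N1 stands in the middle with the formal positive charge, and N4 is the end atom with the formal negative charge. In this drawing N3-N1 and N1-N4 are both double bonds. The other molecule is a cyclopropene. C8 and C2 are joined by the ring double bond, C8 carries the methyl group, C2 carries one hydrogen, and a methylene carbon is the third atom of the three-membered ring.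

Which end of the azide goes where is written in the product. N3, the substituted nitrogen, ends up on C8, the carbon with the methyl group. N4, the bare end, ends up on C2, the carbon with the hydrogen. So the chain of three nitrogens now spans C8 and C2. In the product N3-N1 is a single bond and N1-N4 is drawn double, as it was in the azide. C8 is bonded to the methyl carbon, the methylene carbon, C2 and N3, and it has no hydrogen. C2 is bonded to the methylene carbon, C8, N4 and its one hydrogen. The three-membered ring stays in the product, now with C8-C2 as a single bond. The cyano group and the methyl group are drawn unchanged on both sides of the arrow.

Both new bonds belong to the same step, and at the saddle point the reacting atoms N3, N1, N4, C2 and C8 form a ring of five atoms. How high is that saddle point?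

No structure was relaxed in a solvent: each number there rests on single points at the gas-phase geometries and is set against the gas phase; energies are electronic, at B3LYP-D3(BJ)/def2-SVP, the barrier counted from the complex of the two partners; 0.5 kcal/mol or less counts as about the same. The calculation finds for this addition a barrier of 13.6 kcal/mol in the gas phase. For acetonitrile, the conductor-like model raises the barrier by 0.7 kcal/mol; SMD raises it by 0.6 kcal/mol. For toluene, the conductor-like model raises the barrier by 0.4 kcal/mol; SMD raises it by 0.1 kcal/mol: both count as about the same as in the gas phase. Acetonitrile and toluene leave the barrier about where the other does, 0.3 kcal/mol apart, both in the conductor-like model. Charges are IAO charges. The labelled atoms are the azide nitrogens N3, N1 and N4 and the ring carbons C8 and C2, and at them N3-C8 forms, N4-C2 forms, N3-N1 drops to a single bond and C8-C2 drops to a single bond. Signs aside, the labelled atoms bear 0.14 e less charge at the transition state than at the reactant end of the path. Of every 100 steps computed alike whose labelled atoms bear over 0.10 e less charge, signs aside, at the transition state, acetonitrile in the conductor-like model lowers the barrier in 31, leaves it about the same in 36 and raises it in 33: this step is one of the 33 with the higher barrier; in SMD acetonitrile raises this step's barrier.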